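`CO/[CH:6]=[CH:7]/[CH2:1][O:3][CH:8]=[CH2:5]>>CO[C@H:6]([CH2:5][CH:8]=[O:3])[CH:7]=[CH2:1]`

`C[Si](C)(C)/[CH:6]=[CH:7]/[CH2:1][O:3][CH:8]=[CH2:5]>>C[Si](C)(C)[C@@H:6]([CH2:5][CH:8]=[O:3])[CH:7]=[CH2:1]`

One class holds both reactions shown: taken from left to right as drawn, either one is a Claisen-type [3,3]-sigmatropic rearrangement of an allyl vinyl or allyl aryl ether, sulfide or amine.

Only change between the two: the methoxy member has a methoxy group on C6, the trimethylsilyl member a trimethylsilyl group there, bonded through oxygen in the one and through silicon in the other. Left-hand side of each: an open-chain ether. O3 links a vinyl unit, with C8 doubly bonded to C5, to an allyl chain, with C1 joined to C7 and C7 doubly bonded to C6. Right-hand side of each: an open-chain aldehyde, with C8 as the carbonyl carbon and C7 and C1 as a terminal alkene. New on the right: C5-C6 forms. Gone from the left: O3-C1 breaks, and the ether link is lost. The double bonds change places too: C8-O3 rises to a double bond and C1-C7 rises to a double bond, while C5-C8 drops to a single bond and C7-C6 drops to a single bond. Where the group sits: on C6 on both sides, directly on an atom whose bonds change. On the left C6 is an alkene carbon; on the right it is a saturated carbon bearing the group, one hydrogen, C5 and C7, and it is a stereocentre as drawn.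

Either member's reaction energy is a difference between the reactant and the product, each at its lowest located minimum: right-hand side less left-hand side; the four reaction energies are electronic energies, computed for the gas phase; the same structures, those optimised at B3LYP-D3(BJ)/def2-SVP, are used at both levels; reaction energies are ranked with their signs, the more negative being the lower, and not ranked at 1.0 kcal/mol or less apart.

The methoxy member has a reaction energy of -9.6 kcal/mol at M06-2X/def2-TZVP, the trimethylsilyl member one of -14.0 kcal/mol; the two differ by 4.4 kcal/mol, with the trimethylsilyl member the lower.

At ωB97M-V/def2-TZVP, -12.6 kcal/mol is computed as the reaction energy of the methoxy member, -16.2 kcal/mol as that of the trimethylsilyl member; the two differ by 3.6 kcal/mol, with the trimethylsilyl member the lower.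

On paper, the trimethylsilyl member's reaction forwards and the methoxy member's backwards add up to an exchange, whose energy is the trimethylsilyl member's reaction energy less the methoxy member's.

From M06-2X/def2-TZVP to ωB97M-V/def2-TZVP, -3.0 kcal/mol is the shift of the methoxy member's reaction energy and -2.2 kcal/mol that of the trimethylsilyl member's: the difference goes from -4.4 kcal/mol to -3.6 kcal/mol, a change of 0.8 kcal/mol.

The count for this class covers 1,459 pairs built from 1,490 reactions: 0.3 kcal/mol is the median size of a difference's change, 2.6 kcal/mol that of a reaction energy's shift; in eight pairs out of ten the change is 0.5 kcal/mol or less; ranking is possible at M06-2X/def2-TZVP for 1,037 pairs: at ωB97M-V/def2-TZVP the ranking comes out the same in 982, opposite in none, too close to call in 55; that count includes this pair.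

In the case of one more pair from this class, the difference at M06-2X/def2-TZVP is kept as the estimate at ωB97M-V/def2-TZVP, with 0.5 kcal/mol either way covering eight cases out of ten; the lower member stays the lower in 982 of 1,037 pairs that can be ranked; the 0.3 kcal/mol of a difference compares with 2.6 kcal/mol for a reaction energy on its own: at least double; what is measured is the change of level, not the error of either level.

Held against that rule, this pair's difference changes by 0.8 kcal/mol, outside the rule's 0.5 kcal/mol; the trimethylsilyl member stays the lower member, at M06-2X/def2-TZVP and at ωB97M-V/def2-TZVP.

How often such an estimate holds was counted on some computed cases of the class; for further cases it may hold less often.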